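The forecaster had the two structures, the bonds that change, the level and the medium in front of it. It had no number of the calculation: no barrier, no distance, no bond order and no charge.

The reaction as drawn is `C[C:7](C)=[C:1](N)/[CH:6]=[C:2](\C)N>>C[C:7]1(C)[C:1](N)=[CH:6][C:2]1(C)N`.

What can be read off the drawing? The open chain runs from C7, which bears two methyl groups, through C1, which bears an amino group, and C6, which bears a hydrogen, to C2, which bears a methyl group and an amino group. It holds two double bonds, one between C7 and C1 and one between C6 and C2. C2-C7 is the one new bond, and it closes a ring of four carbons. C1-C7 drops to a single bond, C2-C6 drops to a single bond, and C1-C6 rises to a double bond. No bond breaks. In the ring, C7 and C2 each carry four single bonds.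

How high should the climb be? The forecaster reasoned that the ends of the diene would rotate together until C2 and C7 bond. It judged the closure to be an uphill step. The forecaster argued that the two amino groups and the pair of methyl groups on C7 should keep the barrier from going higher. It expected the substituents at the forming bond to keep the barrier from going much lower.

What should the top of the climb look like? The forecaster pictured the forming bond stretched and the two ends partly pyramidalized. An uphill step should make the geometry somewhat product-like, but the forming bond would still be some way from its final length. The forecaster concluded that the transition state would be central.

The calculation now takes over, and its energies need a convention: the level is ωB97M-V/def2-TZVP//B3LYP-D3(BJ)/def2-SVP in the gas phase and the energies are given in electronic energy, unless something else is named; a barrier is counted from the minimum at the reactant end of the path.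

How high is the climb, then? The calculation gives a 36.9 kcal/mol barrier in electronic energy above the minimum at the reactant end of the path at ωB97M-V/def2-TZVP//B3LYP-D3(BJ)/def2-SVP in the gas phase. The blind forecast of 40.0 kcal/mol for the barrier in electronic energy above the minimum at the reactant end of the path at ωB97M-V/def2-TZVP//B3LYP-D3(BJ)/def2-SVP in the gas phase was 3.1 kcal/mol too high.

What separates the two ends of the path in energy? Between the open diene and the closed ring stands an 8.5 kcal/mol reaction energy in electronic energy between the minima at the two ends of the path at ωB97M-V/def2-TZVP//B3LYP-D3(BJ)/def2-SVP in the gas phase.

Is there anything on the way between them? The crossing comes with a single imaginary frequency of 292i cm-1, and the path has a single stage.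

How far apart are the two carbons that meet? The closed ring supplies the yardstick, a C2-C7 distance of 1.63 Å at the product end of the path. Against it stands a C2-C7 distance of 2.25 Å at the transition state. The forecast of 2.15 Å for C2-C7 was 0.10 Å too short, which counts as a hit.

What do the electrons do on the two carbons that meet? A word on the scheme comes here: the charges are IAO charges and the bond orders are of Wiberg's kind, in the IAO basis, at B3LYP-D3(BJ)/def2-SVP. One side offers C7 with a charge of -0.07 e at the reactant end of the path beside C7 with a charge of -0.08 e at the transition state. The other side offers C2 with a charge of 0.14 e at the reactant end of the path beside C2 with a charge of 0.17 e at the transition state.

How far have the four bonds come? The new bond shows a bond order of 0.41 for C2-C7, and C2-C7 has covered 43% of the way to its product bond order. The remaining three bonds show a bond order of 1.22 for C1-C7, a bond order of 1.49 for C1-C6 and a bond order of 1.22 for C2-C6.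

Where along the path does the top of the climb lie? The blind forecast that the transition state would be central holds: the transition state is central.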